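I begin with the drawn structures: `N(c1c2c(n([C@@H]3O[C@H](SC)[C@@H:6](O)[C@H]3O)cn2)nc(C#N)n1)C.c1cccc2c1C([N:7]([O:8])C2=O)=O>>[C@H]1(n2cnc3c(NC)nc(nc23)C#N)[C@@H]([C:6]([C@@H](SC)O1)O)O.[OH:8][N:7]1C(c2c(C1=O)cccc2)=O`. I read the left side. The substrate has a purine bearing a methylamino group and a cyano group. A five-membered sugar ring hangs on that purine. C6 sits in the sugar ring and carries a hydroxyl group and H6. One neighbour of C6 carries a methylthio group. The other neighbour carries a second hydroxyl group. The other partner is the phthalimide oxyl. O8 carries the radical and is bonded to N7, which stands between two carbonyl groups. Now the right side. C6 carries the radical, and O8 carries the former H6. So C6-H6 breaks and H6-O8 forms.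

In kind, the step is a hydrogen atom transfer to the phthalimide N-oxyl radical.

I take the forecast next. The forecaster had the drawings, the changing bonds, the method and what was asked, and no number. The forecaster reasoned that the hydroxyl lone pair on C6 would weaken C6-H6. It reasoned that the neighbouring ring carbons would add some inductive withdrawal against an electrophilic oxyl radical. It expected the hydroxyl lone pair to offset that mismatch. The forecaster judged the new oxygen-hydrogen bond to be relatively weak. The forecaster reasoned that the partners would lose some binding at the transition state and that this would add to the barrier. It expected a transition state lying a little toward the product side. It expected the forming H6-O8 to be shorter than the breaking C6-H6 there. I write that down and move on.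

Now for the energies: barriers count from the two partners' complex, in gas-phase electronic energy. OrbMol v2 (a neural network potential) gave the coordinates and energies. The potential was built to copy ωB97M-V with def2-TZVPD. A small network taught on like steps at the potential's target DFT level adjusted the electronic energies and left the geometries unchanged.

I ask how high the climb is. The computation finds a 24.6 kcal/mol barrier. The blind forecast of 14.0 kcal/mol for the barrier proved 10.6 kcal/mol too low. The start is one located arrangement of the partners, in one conformer, which need not be the lowest.

I commit to that height and ask what the whole step costs. This step carries a reaction energy of 11.7 kcal/mol from one end of the path to the other, the products staying together as one complex.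

Now the geometry. I begin with the bond beside the radical oxygen. The imide shows N7-O8 at 1.25 Å at the start of the path, then N7-O8 measuring 1.33 Å in the transition structure, then N7-O8 measuring 1.37 Å in the path's last minimum.

Then the hydrogen itself. I take the carbon side. The optimised structures show C6-H6 measuring 1.09 Å at the reactant end and C6-H6 measuring 1.32 Å in the transition state. The forecast of 1.31 Å for C6-H6 ended up 0.01 Å too short.

One side remains. The oxygen side shows H6-O8 of length 0.97 Å at the end of the path and H6-O8 measuring 1.24 Å at the saddle point. The forecast of 1.21 Å for H6-O8 proved 0.03 Å too short. The electronic energies include no zero-point energy, and a hydrogen moves in this step. A hydrogen bond that is not drawn joins a hydroxyl hydrogen that stays on its atom to a carbonyl oxygen (two bonds from N7) at all three points.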